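`Cl[C:10]([CH:5]=[C:2]=[O:1])=[O:8].C1COC([CH:6]=[O:7])O1`

The forecaster thought of the central ketene carbon C2 as strongly electrophilic. The reaction in question is `Cl[C:10]([CH:5]=[C:2]=[O:1])=[O:8].C1COC([CH:6]=[O:7])O1>>Cl[C:10]1=[CH:5][C:2](=[O:1])[O:7][C@@H:6](C2OCCO2)[O:8]1`. The step drawn here, read from left to right, is a [4+2] cycloaddition of an alpha-oxoketene with a carbonyl compound to a 1,3-dioxin-4-one. Partner A is `[O:1]=[C:2]=[CH:5][C:10](=[O:8])Cl`, which bears O1, C2, C5, O8 and C10, and partner B is `[O:7]=[CH:6]C1OCCO1`, which bears C6 and O7.

What can be read from the drawing alone? Two bonds form, O8-C6 and C2-O7. In the drawing, C10-C5 rises to a double bond, while O8-C10, C5-C2 and C6-O7 each drop to a single bond. C10 keeps its chlorine throughout, and C6 keeps the five-membered ring with its two oxygen atoms.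

The rest has to be reasoned or computed. The forecaster reasoned that the acyl chloride would pull electron density through C5 and make C2 more electrophilic still. It expected the aldehyde oxygen O7 to be a decent nucleophile that could reach C2 with its lone pairs in the ketene plane. It argued that this in-plane approach should lower the barrier. The forecaster reasoned that O8 would close onto C6 more slowly because the chlorine should make the acyl oxygen a weak nucleophile, and that C6 would become electrophilic enough only as O7 gave up density to C2. The forecaster pictured a transition state with C2-O7 already advanced and O8-C6 still long. The forecaster reasoned toward its barrier from the balance of a strongly electrophilic ketene and a moderately nucleophilic aldehyde oxygen in the gas phase. It concluded that one bond far along, the other only beginning and a clearly downhill reaction would make the transition state central.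

What has to be known now? The lengths of the new bonds, the height of the barrier and the look of the transition state all need an answer, and the geometry comes first. Is there a genuine saddle point at all? The optimised structure has a single imaginary frequency of 181i cm-1. Does that one motion involve both new bonds? Of the stretching of the two forming bonds in the imaginary mode, O8-C6 makes up 40%, and of the stretching of the two forming bonds in the imaginary mode, C2-O7 makes up 60%.

How long is each bond there? The calculation places O8-C6 at 2.19 Å at the transition state. The forecast of 2.15 Å for O8-C6 came out 0.04 Å too short, which counts as a hit. For the other new bond, the optimised structure has C2-O7 at 1.86 Å. The forecast of 1.72 Å for C2-O7 came out 0.14 Å too short, which counts as a hit. What do the same two bonds measure once the ring is closed? Next comes O8-C6 at 1.43 Å at the product end of the path, with C2-O7 at 1.39 Å.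

Now the energies, and a careful reader will ask what they are counted against. The level is ωB97M-V/def2-TZVP//B3LYP-D3(BJ)/def2-SVP in the gas phase and the energies are given in electronic energy, unless something else is named; a barrier is counted from the separated molecules. The step as a whole carries a reaction energy in electronic energy between the separate, relaxed molecules of the two sides at ωB97M-V/def2-TZVP//B3LYP-D3(BJ)/def2-SVP in the gas phase that comes to -25.4 kcal/mol. And the climb? A second reading gives a barrier of 3.5 kcal/mol in electronic energy above the separated molecules at M06-2X/6-311+G(d,p)//B3LYP-D3(BJ)/def2-SVP in the gas phase. The main reading gives a barrier of 3.3 kcal/mol in electronic energy above the separated molecules at ωB97M-V/def2-TZVP//B3LYP-D3(BJ)/def2-SVP in the gas phase. The blind forecast of 14.0 kcal/mol for the barrier in electronic energy above the separated molecules at ωB97M-V/def2-TZVP//B3LYP-D3(BJ)/def2-SVP in the gas phase came out 10.7 kcal/mol too high.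

What does each molecule pay to take on its shape at the saddle point? Reshaping partner A comes at an electronic distortion energy of partner A of 18.7 kcal/mol at B3LYP-D3(BJ)/def2-SVP in the gas phase. Reshaping partner B comes at an electronic distortion energy of partner B of 4.0 kcal/mol at B3LYP-D3(BJ)/def2-SVP in the gas phase. Set against these stands an electronic interaction energy of -24.8 kcal/mol between the two distorted partners at the transition state at B3LYP-D3(BJ)/def2-SVP in the gas phase.

One question remains: how far have the bonds come at that point? To answer it, the measure has to be defined. Charges are IAO charges and bond orders are Wiberg bond orders in the IAO basis, at B3LYP-D3(BJ)/def2-SVP. Inside partner A the calculation shows a C10-C5 bond order of 1.26 at the transition state, an O8-C10 bond order of 1.64 and a C5-C2 bond order of 1.38. The ketene carbonyl carries an O1-C2 bond order of 2.00, and the aldehyde carbonyl carries a C6-O7 bond order of 1.67. The two new bonds show an O8-C6 bond order of 0.16 and a C2-O7 bond order of 0.37. As a share of the whole path, O8-C6 has made 18% of its change in bond order, and C2-O7 has made 37% of its change in bond order. On average the two forming bonds stand at 27% of their change in bond order. The blind forecast that the transition state would be central does not hold: the transition state is early.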